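I count four rings. A cyclohexane ring joins by a single bond to a benzene ring. Across that benzene ring, a nitrogen links it to a fused pair. One member of the pair holds that nitrogen, a carbonyl carbon and an ether oxygen. The other is a pyrimidine ring with an amino group. Here is the whole molecule: `[c:5]1([C@@H:7]2[CH2:8][CH2:3][C@H:1]([CH2:2][CH2:4]2)[CH2:6]C(N)(C)C)ccc(cc1)N1CCOc2c(C1=O)c(N)ncn2`. The origin of both geometries and energies is OrbMol v2 (a neural network potential). I look for what moves. No bond forms or breaks. The aromatic rings stay out of it, and the moving part is C1-C2-C4-C7-C8-C3. What happens here is a cyclohexane ring moving out of its chair. I check what the ring carries. C1 and C7 sit opposite each other, and both are stereocentres. C1 bonds to C6, a methylene carbon leading to a carbon with two methyl groups and an amino group. C7 bonds to C5, a carbon of the benzene ring. The other ring carbons, C2, C3, C4 and C8, carry only hydrogen.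

The drawing leaves questions. Do C6 and C5 stand axial or equatorial at the start? What shape does the ring reach at the end? How far does the puckering go?

In the chair, C6 on C1 is equatorial and C5 on C7 is equatorial. The two minima are a chair and a twist-boat. The ring's puckering amplitude moves from 0.57 Å through 0.59 Å in the transition state to 0.78 Å.

Now I want the cost of this motion. How far above the start is the saddle, and where does the end lie? The potential aims to copy ωB97M-V in def2-TZVPD. I set my reference before I read anything off. Gas-phase electronic energy is meant, counted from the first minimum, unless noted. I find a saddle point 11.7 kcal/mol above the start in electronic energy and 11.7 kcal/mol as the free energy of activation at 298 K (low modes after Grimme). The path started from one initial conformer. From the twist-boat, I see a barrier of 4.7 kcal/mol in electronic energy for the way back. Counted from the start, the final form is 7.0 kcal/mol higher in electronic energy. In free energy at 298 K, end minus start is 7.5 kcal/mol. My walk ends at this twist-boat. The step ends before the opposite chair, which was not calculated.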